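A: Take the step `CCC[C:9]1=[C:8](C)[CH2:7][CH:5]=[CH:11][CH2:10]1>>CCC[c:9]1[c:8](C)[cH:7][cH:5][cH:11][cH:10]1.[H][H]`. The step drawn here, read from left to right, is a loss of dihydrogen from a cyclohexa-1,4-diene to an arene. Which bonds have to change here, and how high is its barrier?

B: H7-H10 has to form, while C7-H7 and C10-H10 have to break. The reactant `CCC[C:9]1=[C:8](C)[CH2:7][CH:5]=[CH:11][CH2:10]1` is a six-membered carbon ring with two double bonds, C8-C9 and C5-C11. Between these double bonds stand the ring carbons C7 and C10, each carrying two hydrogens. H7 is the hydrogen that leaves C7, and H10 is the one that leaves C10; each of these two carbons keeps one hydrogen. On the neighbouring ring carbons C9 and C8 stand a propyl chain and a methyl group respectively, and C5 and C11 carry one hydrogen each. The products are the arene `CCC[c:9]1[cH:10][cH:11][cH:5][cH:7][c:8]1C` and dihydrogen, `[H][H]`. In the new ring, C7-C8, C7-C5, C9-C10 and C10-C11 gain double-bond character, and C8-C9 and C5-C11, the two double bonds of the reactant, become ring bonds of the arene.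

All barriers rest on electronic energies from B3LYP-D3(BJ)/def2-SVP; no structure was relaxed in a solvent model: each such model acts on the gas-phase geometries as they are; as its zero a barrier has the reactant at its lowest located minimum. The barrier of this step is 44.9 kcal/mol in a conductor-like polarizable continuum model of acetonitrile, 45.3 kcal/mol in the SMD (solvation model based on density) continuum model of acetonitrile, and the shift is +0.4 kcal/mol. Looking at all 117 counted steps of this class, the median shift of the barrier is +0.3 kcal/mol; eight of ten lie between +0.2 kcal/mol and +0.3 kcal/mol; this step belongs to those counted and lies above that span. Should a further step of the class come up, its barrier in the conductor-like model of acetonitrile plus 0.3 kcal/mol stands for the one in the SMD model of acetonitrile, plus or minus 0.1 kcal/mol, the span's greatest distance from the median; the margin is as wide as the shift scatters in the class and says nothing of a model's accuracy. On the present step 44.9 kcal/mol plus 0.3 kcal/mol comes out at 45.2 kcal/mol; in the SMD model of acetonitrile the calculation finds 45.3 kcal/mol, so that 0.1 kcal/mol lies between the two, inside the margin; had nothing been added, 0.4 kcal/mol would lie between the two; a step past the span's end nearer the median may still be inside the margin, which goes by the longer side.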